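`Clc1ccccc1[N:6]=[N+:9]=[N-:8].C[C:5]1=[CH:2]C1`

Five atoms carry the change at the saddle point, and they form a ring there: N6, N9 and N8 of the azide, C5 and C2 of the alkene. The azide is `Clc1ccccc1[N:6]=[N+:9]=[N-:8]`, in which N6 holds the chlorophenyl group and N8 is the free end. The alkene is `C[C:5]1=[CH:2]C1`, a three-membered carbon ring whose double bond joins C5, which bears the methyl group, and C2, which bears a hydrogen.

Which bonds must change? N6-C2 forms and N8-C5 forms. C2-C5 and N6-N9 each drop to a single bond, and the three-membered carbon ring stays in place beside the new ring. The product is `C[C@@:5]12C[C@@H:2]1[N:6](c1ccccc1Cl)[N:9]=[N:8]2`, two rings that share the C2-C5 bond.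

On which structures do the energies stand? The saddle point and the minima on both sides were optimised at B3LYP-D3(BJ)/def2-SVP in the gas phase, and each further level is a single point on those same structures. For what comes next, energies are given in electronic energy at B3LYP-D3(BJ)/def2-SVP in the gas phase, unless something else is named, and a barrier is counted from the separated molecules.

How high is the barrier at the level of the geometries? The climb from azide and alkene to the saddle point comes out as a 9.0 kcal/mol barrier in electronic energy above the separated molecules at B3LYP-D3(BJ)/def2-SVP in the gas phase.

What do the other three levels give for this saddle point? Leaving out the dispersion term yields a 15.5 kcal/mol barrier in electronic energy above the separated molecules at B3LYP/def2-SVP//B3LYP-D3(BJ)/def2-SVP in the gas phase. The next level in the series returns an 11.5 kcal/mol barrier in electronic energy above the separated molecules at PBE0-D3(BJ)/def2-TZVP//B3LYP-D3(BJ)/def2-SVP in the gas phase. The third single point yields a 14.0 kcal/mol barrier in electronic energy above the separated molecules at ωB97M-V/def2-TZVP//B3LYP-D3(BJ)/def2-SVP in the gas phase.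

What does each of the four levels say about the energy set free once both new bonds are closed? At the level of the geometries the result is a reaction energy of -52.9 kcal/mol in electronic energy between the separate, relaxed molecules of the two sides at B3LYP-D3(BJ)/def2-SVP in the gas phase. With the dispersion term left out, the computed value is a reaction energy of -45.8 kcal/mol in electronic energy between the separate, relaxed molecules of the two sides at B3LYP/def2-SVP//B3LYP-D3(BJ)/def2-SVP in the gas phase. Next in the series stands a reaction energy of -56.7 kcal/mol in electronic energy between the separate, relaxed molecules of the two sides at PBE0-D3(BJ)/def2-TZVP//B3LYP-D3(BJ)/def2-SVP in the gas phase. The remaining level has a reaction energy of -57.3 kcal/mol in electronic energy between the separate, relaxed molecules of the two sides at ωB97M-V/def2-TZVP//B3LYP-D3(BJ)/def2-SVP in the gas phase.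

How far does each barrier stand from that of the geometries' own level, and in which direction? As for the dispersion term, at B3LYP-D3(BJ)/def2-SVP, in electronic energy, the D3(BJ) dispersion term lowers the barrier, counted from the separated molecules, by 6.5 kcal/mol. For the second level of the series, going from B3LYP-D3(BJ)/def2-SVP to PBE0-D3(BJ)/def2-TZVP//B3LYP-D3(BJ)/def2-SVP, in electronic energy in the gas phase, raises the barrier, counted from the separated molecules, by 2.4 kcal/mol. For the third, going from B3LYP-D3(BJ)/def2-SVP to ωB97M-V/def2-TZVP//B3LYP-D3(BJ)/def2-SVP, in electronic energy in the gas phase, raises the barrier, counted from the separated molecules, by 5.0 kcal/mol.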